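In `C[O:5][C:2](=[O:4])/[C:6](N)=[CH:7]/N>>C[O:5][C@@H:7](N)[C:6](N)=[C:2]=[O:4]`, the bond to be made is C7-O5 and the bond to be broken is C2-O5. In this step, as in every member of its class, a carbon-oxygen bond forms, a carbon-oxygen bond breaks, a carbon-carbon single bond becomes a double bond and a carbon-carbon double bond becomes a single bond; the members are steps that start from one molecule, all from two public data sets and recomputed here. The class takes in which changing bonds share an atom and leaves out all else in a structure; in size the members go up to 10 non-hydrogen atoms. The reactant is a methyl ester of an alkene. C2 is the carbonyl carbon: it bears the carbonyl oxygen O4, the ester oxygen O5 and C6. O5 carries the methyl group. C6 and C7 are the two ends of the carbon-carbon double bond; each bears one amino group, and C7 bears one hydrogen as well. The methoxy group leaves C2 and bonds to C7, at the other end of the chain C2-C6-C7. C6-C7 drops to a single bond and C2-C6 rises to a double bond. At the saddle point, O5, C2, C6 and C7 form a ring of four atoms, and O4 lies outside it. The product is a ketene: C2 now bears only O4 and C6, each through a double bond. C6 stands between C2 and C7 and bears its amino group. C7 is now a stereocentre with four different substituents: hydrogen, the amino group, the methoxy group and C6. The geometries come from B3LYP-D3(BJ)/def2-SVP; the barriers, electronic energies in the gas phase, count from the minimum at the reactant end of the path. This step's barrier is 58.9 kcal/mol at M06-2X/def2-TZVP and 55.9 kcal/mol at ωB97M-V/def2-TZVP: it moves by -3.0 kcal/mol. Over 302 steps of the class, computed alike, that change has a median of -3.6 kcal/mol; its middle eight tenths run from -4.7 kcal/mol to -2.9 kcal/mol: this step lies inside that span. Take the barrier at M06-2X/def2-TZVP of a next step computed alike and add the median of its class; the barrier at ωB97M-V/def2-TZVP should lie within 1.1 kcal/mol of that: eight of ten or more of the counted steps lay inside. Left as it stands, this step's 58.9 kcal/mol at M06-2X/def2-TZVP lies 3.0 kcal/mol from its barrier at ωB97M-V/def2-TZVP; with the median added the sum reads 55.3 kcal/mol and misses by 0.6 kcal/mol: within the allowance. The 302 steps counted include this step.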